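The hydrogen member: `[CH:4]#[N+:6][CH2-:1].C[C:7]([N+](=O)[O-])=[CH2:8]>>C[C@:7]1([N+](=O)[O-])[CH:4]=[N:6][CH2:1][CH2:8]1`. The ethyl member: `CC[C:4]#[N+:6][CH2-:1].C[C:7]([N+](=O)[O-])=[CH2:8]>>CC[C:4]1=[N:6][CH2:1][CH2:8][C@@:7]1(C)[N+](=O)[O-]`. Taken from left to right as drawn, each of the two reactions is a 1,3-dipolar cycloaddition of a nitrile ylide to an alkene.

One swap separates the two: the hydrogen on C4 in the hydrogen member is an ethyl group in the ethyl member. The left-hand side of each holds two molecules. One is the nitrile ylide, whose carbon-nitrogen triple bond runs from C4 to N6, with the methylene end C1 on that nitrogen. The other is the alkene, with a methyl group and a nitro group on C7 and a double bond from C7 to the methylene end C8. The right-hand side of each holds one molecule, a five-membered ring made of C4, N6, C1, C8 and C7. Two bonds stand on the right that the left-hand side lacks: C4-C7 and C1-C8. No bond is gone outright. C7-C8 drops to a single bond, and the ylide's triple bond is a double bond in the ring. The changed group sits directly on C4, an atom whose bonds change, on each side: on the left, C4 is the carbon end of the triple bond; on the right, it is the ring carbon that carries the double bond to nitrogen and the new bond to C7.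

The same structures, those optimised at B3LYP-D3(BJ)/def2-SVP, are used at both levels; neither the kind of energy nor the medium changes: each number is an electronic reaction energy in the gas phase; either member's reaction energy is a difference between the separate, relaxed molecules of the two sides: right-hand side less left-hand side; lower means more negative or less positive, and a lower member is named only where the two differ by more than 1.0 kcal/mol.

The reaction energies at B3LYP/def2-SVP are -63.5 kcal/mol (the hydrogen member) and -64.6 kcal/mol (the ethyl member); the ethyl member's reaction energy is the lower of the two, by 1.1 kcal/mol.

At B3LYP-D3(BJ)/def2-SVP the hydrogen member shows a reaction energy of -69.9 kcal/mol, the ethyl member one of -72.8 kcal/mol: a difference of 2.9 kcal/mol, and the ethyl member lies lower.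

The ethyl member's reaction energy less the hydrogen member's equals the energy of an exchange on paper, in which the ethyl member's reaction runs forwards and the hydrogen member's backwards.

The shifts from B3LYP/def2-SVP to B3LYP-D3(BJ)/def2-SVP are -6.4 kcal/mol (the hydrogen member) and -8.2 kcal/mol (the ethyl member); with its sign, the difference is -1.1 kcal/mol before and -2.9 kcal/mol after the change, 1.8 kcal/mol apart.

For 328 counted pairs from 315 reactions of the class, the median shift of a reaction energy is 7.4 kcal/mol in size, the median change of a difference 0.7 kcal/mol; eight in ten differences change by 1.3 kcal/mol or less; for the 192 pairs that can be ranked at B3LYP/def2-SVP, the ranking at B3LYP-D3(BJ)/def2-SVP is the same in 170, reversed in 2 and too close to call in 20; the pairs counted for the class include this pair.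

For one more pair from the class, the difference at B3LYP/def2-SVP serves as the estimate at B3LYP-D3(BJ)/def2-SVP, to within 1.3 kcal/mol eight times out of ten; in 170 of the 192 ranked pairs the lower member stays the same; for a single reaction energy the median shift is 7.4 kcal/mol: at least twice a difference's 0.7 kcal/mol; the accuracy of either level is not what these counts test.

Held against that rule, this pair's difference changes by 1.8 kcal/mol, outside the rule's 1.3 kcal/mol; the ethyl member stays the lower member, at B3LYP/def2-SVP and at B3LYP-D3(BJ)/def2-SVP.

How often such an estimate holds was counted on some computed cases of the class; for further cases it may hold less often.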